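`FC(F)(F)[C:1]#[N+:5][O-:4].COC[C:2]#[CH:8]>>COC[c:2]1[c:1](C(F)(F)F)[n:5][o:4][cH:8]1`

`CC[C:1]#[N+:5][O-:4].COC[C:2]#[CH:8]>>CC[c:1]1[n:5][o:4][cH:8][c:2]1COC`

As drawn, from left to right, either reaction is a 1,3-dipolar cycloaddition of a nitrile oxide to an alkyne.

In both reactions the alkyne is the same molecule, a terminal alkyne with a methoxymethyl group on C2 and a hydrogen on C8. The reacting unit of the nitrile oxide is also the same in both: a chain of three atoms, C1, N5 and O4, with a formal positive charge on N5 and a formal negative charge on O4. C1 is triple-bonded to N5, and N5 is singly bonded to O4. Two bonds form in each reaction: C1-C2 joins the carbon end of the nitrile oxide to the internal alkyne carbon, and O4-C8 joins its oxygen end to the terminal alkyne carbon. As drawn, no bond breaks outright; C1-N5 and C2-C8, triple bonds in the reactants, are ring bonds in the product. The one group that is changed stands on C1: a trifluoromethyl group in the trifluoromethyl member, an ethyl group in the ethyl member. It sits directly on an atom that gains a bond. Each product is an isoxazole, a ring of five atoms, with C1, C2, C8, O4 and N5 in turn. C1 carries the changed group, C2 the methoxymethyl group and C8 its hydrogen.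

Either member's barrier starts from the separated molecules; each structure is the one optimised in the gas phase, with the solvent model added by a single-point calculation; two barriers that lie 1.0 kcal/mol or less apart count as too close to call; every barrier below is an electronic energy at B3LYP-D3(BJ)/def2-SVP.

The trifluoromethyl member's barrier stands at 7.7 kcal/mol and the ethyl member's at 8.4 kcal/mol in the gas phase, a gap of 0.7 kcal/mol: too close to call.

The trifluoromethyl member comes to a barrier of 9.6 kcal/mol in a conductor-like polarizable continuum model of acetonitrile, the ethyl member to one of 11.8 kcal/mol; between the two lies a gap of 2.2 kcal/mol, the trifluoromethyl member being the lower.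

From the gas phase to the conductor-like model of acetonitrile the trifluoromethyl member's barrier moves by +1.9 kcal/mol and the ethyl member's by +3.4 kcal/mol; the gap, the ethyl member's barrier less the trifluoromethyl member's, goes from +0.7 kcal/mol to +2.2 kcal/mol: a move of 1.5 kcal/mol.

Among 101 counted pairs that 82 reactions of the class form, the median size of a barrier's move is 2.0 kcal/mol, that of a gap's move 0.3 kcal/mol; 0.9 kcal/mol or less is the move of eight gaps in ten; 51 of the pairs have a gap that is called in the gas phase: in the conductor-like model of acetonitrile the order is kept in 43 of these, turned round in none and too close to call in 8; the count takes in this pair too.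

With a further pair of the class in view, what the gap is in the gas phase serves as the estimate in the conductor-like model of acetonitrile, and eight of ten stay within 0.9 kcal/mol of that; a single barrier is another matter: its median move, 2.0 kcal/mol, is at least twice the gap's, 0.3 kcal/mol; these numbers are on the change of medium alone, not on how true the continuum model is.

Here the gap moves by 1.5 kcal/mol, which is beyond the allowance of 0.9 kcal/mol; the order of the two is too close to call in the gas phase and called in the conductor-like model of acetonitrile, with the trifluoromethyl member the lower.

How often such an estimate holds was counted on some computed cases of the class; for further cases it may hold less often.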